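Notes to self on this one. Bonds to make, reading `Cl[C:5]#[N+:4][O-:7].O=C1C=CC(=O)[CH:8]=[C:6]1Br>>O=C1C=CC(=O)[C@H:8]2[O:7][N:4]=[C:5](Cl)[C@@:6]12Br` from left to right: C5-C6 and O7-C8. Nothing breaks outright as drawn. C5-N4 drops to a double bond and C6-C8 drops to a single bond.

What is on the left: a nitrile oxide. Chlorine sits on C5, C5 is triple-bonded to N4, and N4 carries O7, with a formal plus on N4 and a formal minus on O7. Beside it: a bromoquinone, a six-membered all-carbon ring with two carbonyl groups. C6 and C8 share a ring double bond, bromine is on C6 and hydrogen on C8, and each of the two is joined to a carbonyl carbon. A second ring double bond links the two unlabelled carbons that bear hydrogen.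

So the three-atom unit C5-N4-O7 meets the two-atom unit C6-C8. Its two ends take on new partners, and N4 stays in the middle. C5 goes to C6, the carbon with bromine, and O7 goes to C8, the carbon with hydrogen. At the saddle point the reacting atoms form a ring of five atoms, running C5, C6, C8, O7, N4.

The drawn product has a five-membered ring of C5, C6, C8, O7 and N4, fused to the six-membered ring through C6-C8. N4 is now double-bonded to C5 and singly bonded to O7, and both formal charges are gone. Chlorine stays on C5. C6 ends up with bromine, C5, C8 and a carbonyl carbon; C8 ends up with hydrogen, O7, C6 and the other carbonyl carbon. Both are stereocentres as drawn. The other ring double bond and both carbonyl groups stand unchanged, and nothing leaves: the product holds every atom of both reactants.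

How high is the climb to the saddle point?

Energies are electronic, at B3LYP-D3(BJ)/def2-SVP; the barrier is counted from the complex of the two partners; each number in a solvent rests on single points at the gas-phase geometries and is set against the gas phase; 0.5 kcal/mol or less counts as about the same. The calculation gives this step a barrier of 12.1 kcal/mol in the gas phase. Acetonitrile raises the barrier by 0.3 kcal/mol in the conductor-like model and raises it by 0.1 kcal/mol in SMD: both count as about the same as in the gas phase. Toluene raises the barrier by 0.2 kcal/mol in the conductor-like model and raises it by 0.3 kcal/mol in SMD: both count as about the same as in the gas phase. In the conductor-like model the barrier comes out about the same in acetonitrile and in toluene: 0.1 kcal/mol apart. By charge is meant the IAO charge. The labelled atoms are C5, N4 and O7 of the nitrile oxide and C6 and C8 of the quinone ring, and at them C5-C6 and O7-C8 form, C5-N4 drops to a double bond and C6-C8 drops to a single bond. Signs aside, the labelled atoms bear 0.25 e less charge at the transition state than at the reactant end of the path. In every 100 steps computed alike whose labelled atoms bear over 0.10 e less charge, signs aside, at the transition state, acetonitrile in the conductor-like model lowers the barrier in 30, raises it in 35 and leaves it about the same in 35: this step belongs to the 35 with about the same barrier; in SMD acetonitrile leaves this step's barrier about the same.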